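Here is the problem as it is set. You are given the step `C/[N:4]=[C:1](\O)C=[CH2:3]>>C[NH:4][C:1]1(O)C=[CH:3]1`, in which an open chain closes to a three-membered ring while a hydrogen changes its place. How high is the barrier, and what is the reaction energy? The convention is this: energies are given in electronic energy at B3LYP-D3/TZVP in the gas phase, unless something else is named, and a barrier is counted from the reactant as the data set optimised it on its own. The energies are the RGD1 data set's own, at B3LYP-D3/TZVP; the set assigned the saddle point to this reaction with a trained classifier and reports no path followed from it at a DFT level; bond orders and charges are ours, at B3LYP-D3(BJ)/def2-SVP on the data set's geometries.

Let us begin with the drawn structures. In the reactant `C/[N:4]=[C:1](\O)C=[CH2:3]`, C1 carries a hydroxyl group, a double bond to N4 and a vinyl group, and C3 is the outer carbon of that vinyl group, with H3 on it. In the product `C[NH:4][C:1]1(O)C=[CH:3]1`, C1 and C3 are both members of a three-membered ring that holds one double bond, and the former H3 sits on N4. Which bonds must change, then? C1-C3 forms, N4-H3 forms, and C3-H3 breaks. C1-N4, drawn double in the reactant, drops to a single bond. What kind of transition state does that make? The reacting atoms C1, C3, H3 and N4 form a ring of four atoms.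

Now, what would you expect with no computer at hand? The forecaster reasoned that the conjugation of the vinyl group with the carbon-nitrogen double bond and the hydroxyl lone pairs would be given up on ring closure. It thought that a cyclopropene product would be costly to build, and that the hydroxyl and methylamino groups would do nothing to ease this. The forecaster concluded that the step should run strongly against the energy, so that the new carbon-carbon contact should be fairly short at the saddle point and the hydrogen should sit close to nitrogen. From the same reasons the forecaster expected a very costly transition state.

Turn to the geometry. The saddle point of the calculation shows 1.87 Å for C1-C3 and 1.39 Å for N4-H3 and 1.40 Å for C3-H3 at the transition state. On the closing carbon-carbon contact: the forecast of 2.05 Å for C1-C3 was 0.18 Å too long. On the contact of hydrogen and nitrogen: the forecast of 1.30 Å for N4-H3 was 0.09 Å too short, which counts as a hit.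

How far has each bond changed in this picture? A word on the quantities is needed here: the bond orders are of Wiberg's kind, in the IAO basis and the charges are IAO charges, at B3LYP-D3(BJ)/def2-SVP on the data set's geometries. On the ring closure and the new bond to nitrogen: C1-C3 stands at 45% of its change in bond order at the transition state, and N4-H3 stands at 47% of its change in bond order. For the bond that breaks, C3-H3 stands at 47% of its change in bond order. The calculation finds C1-N4 with a bond order of 1.30. It also gives a synchronicity of 0.99 at the transition state, and the transition state is central.

Where does the charge sit in the four-atom ring? The calculation puts a charge of 0.38 e on C1 at the transition state and a charge of -0.33 e on N4. The other two ring atoms carry a charge of -0.29 e on C3 and a charge of 0.19 e on H3.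

Now the question that was asked: how high is the climb? The calculation gives a 121.9 kcal/mol barrier in electronic energy at B3LYP-D3/TZVP in the gas phase (above the reactant as the data set optimised it on its own). On the barrier: the blind forecast of 68.0 kcal/mol for the barrier in electronic energy at B3LYP-D3/TZVP in the gas phase (above the reactant as the data set optimised it on its own) was 53.9 kcal/mol too low. And the two sides against each other? The calculation gives a 49.1 kcal/mol reaction energy in electronic energy at B3LYP-D3/TZVP in the gas phase (between the molecules of the two sides, each as the data set optimised it on its own). For the way back, from the ring to the open chain, it gives a 72.8 kcal/mol reverse barrier in electronic energy at B3LYP-D3/TZVP in the gas phase (above the product as the data set optimised it on its own).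

Answer: a barrier of 121.9 kcal/mol in electronic energy at B3LYP-D3/TZVP in the gas phase (above the reactant as the data set optimised it on its own); a reaction energy of 49.1 kcal/mol in electronic energy at B3LYP-D3/TZVP in the gas phase (between the molecules of the two sides, each as the data set optimised it on its own).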